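Take the drawing and look at which groups sit on or next to the reacting atoms: `F[C:6]([CH:7]=[CH2:1])=[CH2:3].O=C[CH:5]=[CH2:9]>>O=C[C@H:5]1[CH2:1][CH:7]=[C:6](F)[CH2:3][CH2:9]1`. As drawn, from left to right, this step is a Diels-Alder reaction.

What are the two molecules? The one on the left, `[CH2:1]=[CH:7][C:6](=[CH2:3])F`, is a diene: its four carbons run C3, C6, C7, C1, with one double bond between C3 and C6 and another between C7 and C1. Fluorine sits on C6, an inner carbon of the chain, and C7 carries a hydrogen. The two ends, C1 and C3, are methylene ends with nothing else on them. The partner, `[CH2:9]=[CH:5]C=O`, is an alkene with a formyl group. C5 bears that group and one hydrogen, and C9 is a methylene end. The carbon-oxygen double bond stands next to C5, outside the set of reacting atoms.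

Which bonds change, then? Two bonds form. C1-C5 is a new bond from one end of the diene to the carbon with the formyl group, and C3-C9 is a new bond from the other end to the methylene end of the alkene. C5-C9 drops to a single bond. In the diene, C1-C7 and C6-C3 each drop to a single bond, and C7-C6 rises to a double bond.

What shape does the saddle point take? There the reacting atoms form a ring of six atoms, exo, with the diene s-cis.

And what is new in the product, `O=C[C@H:5]1[CH2:1][CH:7]=[C:6](F)[CH2:3][CH2:9]1`? It has a six-membered carbon ring, closed by the two new bonds. Within that ring, C6 bears the fluorine and the double bond to C7, and C5 bears the formyl group.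

On geometries from B3LYP-D3(BJ)/def2-SVP throughout: electronic energies in the gas phase, with barriers from the separated molecules. This step's barrier is 18.6 kcal/mol at B3LYP/def2-SVP and 10.8 kcal/mol at B3LYP-D3(BJ)/def2-SVP: it moves by -7.8 kcal/mol. Over 3,831 steps of the class, computed alike, that change has a median of -10.5 kcal/mol; its middle eight tenths run from -12.3 kcal/mol to -9.0 kcal/mol: this step lies over the upper end of that span. A next step of this class computed alike: its barrier at B3LYP/def2-SVP plus the class's median, give or take 1.8 kcal/mol, is what to expect at B3LYP-D3(BJ)/def2-SVP: it held in eight of ten or more of these steps. This step's own sum, 8.1 kcal/mol, misses its barrier at B3LYP-D3(BJ)/def2-SVP by 2.7 kcal/mol: more than the allowance.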